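Bonds to make and break, read off the labels across `CC/[C:8]([CH:2]=[CH2:7])=[CH:9]/[CH:1]=[C:5]=O>>CC[C:8]1=[CH:2][CH2:7][C:5](=O)[CH:1]=[CH:9]1`. C5-C7 forms, joining the two ends of the chain. No bond breaks outright. The other five labelled bonds change order. C1-C9 rises to a double bond. C8-C2 rises to a double bond. C5-C1 drops to a single bond, C9-C8 drops to a single bond, and C2-C7 drops to a single bond.

Note to self: walk the reactant chain atom by atom. C7 is a terminal methylene, double-bonded to C2. C2 is attached to C8, which carries the ethyl group. C8 is double-bonded to C9, C9 is attached to C1, and C1 is double-bonded to C5. C5 is the ketene carbon, double-bonded to oxygen as well. Across the C9-C8 double bond, C2 and C1 stand cis, and the ethyl group stands trans to C1, so the two arms of the chain lie on one side of that bond.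

Along the six carbons, three double bonds alternate with two single bonds. Joining C5 to C7 turns that pattern inside out: the two single bonds of the chain become the double bonds, and the three double bonds become single bonds. So a six-membered ring closes, running C5, C7, C2, C8, C9, C1 and back to C5. In the product C5 is a ring ketone carbon, still double-bonded to oxygen as drawn. C7 is a ring methylene between C2 and C5, and C8 still carries the ethyl group. Every carbon keeps the hydrogens it started with, so no hydrogen moves, and the ring closure is the whole of the step.

Each number in a solvent rests on single points at the gas-phase geometries, in electronic energy at B3LYP-D3(BJ)/def2-SVP, and is set against the gas phase; the barrier is counted from the minimum at the reactant end of the path; up to 0.5 kcal/mol counts as about the same. The calculation gives the closure a barrier of 7.0 kcal/mol in the gas phase. In acetonitrile the conductor-like model lowers the barrier by 0.5 kcal/mol and SMD lowers it by 0.6 kcal/mol: the first counts as about the same as in the gas phase. In toluene the conductor-like model lowers the barrier by 0.3 kcal/mol and SMD lowers it by 0.5 kcal/mol: both count as about the same as in the gas phase. Between the two solvents in the conductor-like model the barrier differs by 0.2 kcal/mol, which counts as about the same. By charge is meant the IAO charge. The labelled atoms are the chain carbons C7, C2, C8, C9, C1 and C5 as drawn, and at them C5-C7 forms, C1-C9 and C8-C2 rise to double bonds, and C5-C1, C9-C8 and C2-C7 drop to single bonds. Signs aside, the labelled atoms bear 0.12 e less charge at the transition state than at the reactant end of the path. In every 100 steps computed alike whose labelled atoms bear over 0.10 e less charge, signs aside, at the transition state, acetonitrile in the conductor-like model lowers the barrier in 31, raises it in 34 and leaves it about the same in 35: this step belongs to the 35 with about the same barrier; in SMD acetonitrile lowers this step's barrier.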